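The ring of atoms in which the bonds change at the saddle point of `C[CH:1](O)NC[C:8](=O)[OH:9]>>C[C:1]1(O)NC[C:8]1=O.[OH2:9]` has four members: C1, H1, O9 and C8. In this step a carbon-carbon bond forms, a hydrogen-oxygen bond forms, a carbon-hydrogen bond breaks and a carbon-oxygen bond breaks; the steps of its class, steps that start from one molecule, taken from two public data sets and computed anew, all share this pattern of bonds between the same elements. Of a structure only the changing bonds, and which of them have an atom in common, decide on membership; 10 non-hydrogen atoms is the largest member's size. The reactant is a carboxylic acid with a secondary amine in its chain. C1 is a saturated carbon that bears a methyl group, a hydroxyl group, the hydrogen H1 and the amine nitrogen. That nitrogen carries one hydrogen of its own and is joined through a methylene group to C8, the carboxyl carbon, which holds a carbonyl oxygen and the hydroxyl oxygen O9. The chain places the nitrogen and the methylene group between C1 and C8. The C1-H1 bond breaks, and the C8-O9 bond breaks. The O9-H1 bond forms, and O9, which bears its own hydrogen in the reactant, ends up in a molecule of water. The C1-C8 bond forms between the two carbons. The organic product is a four-membered ring of C1, the nitrogen, the methylene carbon and C8, in which C8 is a ketone carbon and C1 bears the methyl group, the hydroxyl group, the nitrogen and C8. In this class one molecule passes through the saddle point; level, geometries and harmonic frequencies: B3LYP-D3(BJ)/def2-SVP, gas phase; both barriers count from the minimum at the reactant end of the path. No vibration is ever at rest; what all of them keep at absolute zero is the zero-point energy, and its change enters the barrier. This step's barrier goes from 89.0 kcal/mol in electronic energy to 83.0 kcal/mol with zero-point energy: by -6.0 kcal/mol. Four in five of 34 counted steps of the class show a correction from -6.7 kcal/mol to -3.9 kcal/mol, median -5.5 kcal/mol; this step's correction lies inside that range. For a further step of the class: its electronic barrier less 5.5 kcal/mol, margin 1.6 kcal/mol: enough in at least four of five counted steps. The rule's answer for this step is 83.5 kcal/mol, the calculated barrier 83.0 kcal/mol; they part by 0.5 kcal/mol: inside the margin.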